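How high is the barrier of the step `COC(=O)C[NH2+:8][BH3-:3].C[C@H](Cl)[CH:5]=[O:9]>>COC(=O)C[NH:8][BH2:3].C[C@H](Cl)[CH2:5][OH:9]`, and on what does that figure depend?

The bonds H8-O9 and H3-C5 form, and H8-N8 and B3-H3 break. C5-O9 drops to a single bond. H8 leaves N8 and H3 leaves B3, so the two hydrogens depart from neighbouring atoms of one molecule and arrive at the two ends of one carbonyl group. As drawn, from left to right, this step is a transfer of two hydrogens from an amine borane to a carbonyl group.

This path has one saddle point, yet several correct numbers can be quoted for it. What kind of energy is meant? From which zero is it counted?

Here the level is ωB97M-V/def2-TZVP//B3LYP-D3(BJ)/def2-SVP in the gas phase, energies are told in electronic energy and a barrier is measured from the separated molecules, save where something else is named. On that convention the calculation finds a barrier that comes to 3.0 kcal/mol in electronic energy above the separated molecules at ωB97M-V/def2-TZVP//B3LYP-D3(BJ)/def2-SVP in the gas phase. With zero-point energy comes a barrier that comes to 2.8 kcal/mol in electronic energy with zero-point energy above the separated molecules at ωB97M-V/def2-TZVP//B3LYP-D3(BJ)/def2-SVP in the gas phase.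

The enthalpy of activation is the difference in enthalpy between the transition state and the starting point of the count. For this step the enthalpy scale carries a barrier that comes to 2.0 kcal/mol in enthalpy above the separated molecules at ωB97M-V/def2-TZVP//B3LYP-D3(BJ)/def2-SVP in the gas phase. Free energy is the next kind, and with harmonic modes the step has a barrier that comes to 16.1 kcal/mol in free energy (harmonic, 1 atm) above the separated molecules at ωB97M-V/def2-TZVP//B3LYP-D3(BJ)/def2-SVP in the gas phase. Treating the low modes after Grimme brings a barrier that comes to 16.9 kcal/mol in free energy (low modes after Grimme, 1 atm) above the separated molecules at ωB97M-V/def2-TZVP//B3LYP-D3(BJ)/def2-SVP in the gas phase. The standard state is the last item in this chain. On the molar standard state, the harmonic treatment carries a barrier that comes to 14.2 kcal/mol in free energy (harmonic, 1 M) above the separated molecules at ωB97M-V/def2-TZVP//B3LYP-D3(BJ)/def2-SVP in the gas phase. The low modes after Grimme carry a barrier that comes to 15.0 kcal/mol in free energy (low modes after Grimme, 1 M) above the separated molecules at ωB97M-V/def2-TZVP//B3LYP-D3(BJ)/def2-SVP in the gas phase on that same standard state.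

So far the count has started from the separated molecules. The two partners also form a complex, and that minimum is a second zero. What does the barrier come to from there? From this second zero the step shows a barrier that comes to 11.3 kcal/mol in electronic energy above the complex of the two partners at ωB97M-V/def2-TZVP//B3LYP-D3(BJ)/def2-SVP in the gas phase. In free energy the same zero carries a barrier that comes to 11.3 kcal/mol in free energy (low modes after Grimme, 1 atm) above the complex of the two partners at ωB97M-V/def2-TZVP//B3LYP-D3(BJ)/def2-SVP in the gas phase. As for the gap between the two zeros, counted from the complex of the two partners the barrier in electronic energy at B3LYP-D3(BJ)/def2-SVP in the gas phase is 10.5 kcal/mol higher than counted from the separated molecules. Keep basis-set superposition in mind: with a double-zeta basis, partners that sit close use each other's basis functions, so the complex and the saddle point both come out a few kcal/mol too low relative to the separated molecules.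

Where does the step lead? The step ends with a reaction energy of -23.0 kcal/mol in electronic energy between the minima at the two ends of the path at ωB97M-V/def2-TZVP//B3LYP-D3(BJ)/def2-SVP in the gas phase. The path also carries a reaction energy of -23.5 kcal/mol in electronic energy between the minima at the two ends of the path at B3LYP-D3(BJ)/def2-SVP in the gas phase.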